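Two bonds change in `c1(cc(OC)c(C(=O)NCC[N:3](C)[C@@H](c2ccccc2)C)cc1Cl)N.[CH3:7][Cl:4]>>N(CC[N+:3]([C@@H](c1ccccc1)C)(C)[CH3:7])C(=O)c1cc(c(N)cc1OC)Cl.[Cl-:4]`: N3-C7 forms and C7-Cl4 breaks. What happens here is a halide displacement at carbon by a tertiary amine.

Start with what sits on the reacting atoms. In the reactant, N3 carries three carbon groups: a methyl group, a two-carbon chain running to the amide nitrogen, and a carbon bearing a methyl group and a phenyl ring. C7 is a plain methyl carbon, with three hydrogens and Cl4 on it. The aromatic ring with its methoxy group, amino group and chlorine is reached from N3 only through the chain and the amide. In the product, N3 bears four carbon groups and a formal positive charge, and Cl4 stands alone as chloride.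

That leaves several things for the calculation to settle. How long are the two changing bonds at the transition state, against their normal lengths? Do N3, C7 and Cl4 lie in a line? How much bonding does each pair of atoms share there? Which partner gives up charge? And how high is the step?

For normal lengths, the computation shows C7-Cl4 measuring 1.79 Å in the path's first minimum, and N3-C7 at 1.50 Å in the path's last minimum. Between those two pictures, the changing bonds measure 1.99 Å for N3-C7 and 2.32 Å for C7-Cl4 at the saddle point. The three atoms stand with N3-C7-Cl4 at 175° at the transition state.

Now the bonding itself. Here, bond orders (Wiberg) and charges are those of GFN2-xTB. The computed structure shows a bond order of 0.41 for N3-C7 in the transition structure and a bond order of 0.50 for C7-Cl4. On the question of charge, the substrate has given up charge at the saddle point, and the chloromethane has taken up charge at the transition state.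

What remains is the height of the step. The neural network potential OrbMol v2 gave energies and coordinates. Here, energies are gas-phase electronic energy, counted from the separated molecules, where nothing else is named. This step carries a 25.4 kcal/mol barrier. A single initial conformer underlies the barrier. The potential approximates ωB97M-V with def2-TZVPD.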